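Question: by what path does `CNC(=O)[C@@H]1C[C@H]2C=N[C@]1(C)N=N2` lose dinitrogen, and how do the bonds that carry this loss change along it?

At the reactant end of the path stands the bicyclic molecule `CNC(=O)[C@@H]1C[C@H:5]2[CH:2]=[N:9][C@:4]1(C)[N:8]=[N:3]2`. Its two bridgeheads are C4 and C5, and three bridges of two atoms each join them. One bridge is the nitrogen pair, with N8 bound to C4 and N3 bound to C5, and a double bond between the two nitrogens. The second bridge runs from C5 through C2 to N9 and on to C4, with a double bond between C2 and N9. The third bridge holds a methylene group and the ring carbon that carries the methylamide group. C4 also bears a methyl group, and C5 bears a hydrogen.

At the product end stand the six-membered ring `CNC(=O)[C@@H]1C[CH:5]=[CH:2][N:9]=[C:4]1C` and dinitrogen, `[N:3]#[N:8]`. Reading the two ends against each other, two bonds must break, C4-N8 and N3-C5, and these are the only links between the nitrogen pair and the rest of the cage. Four other bonds change as well. C4-N9 rises to a double bond, C5-C2 rises to a double bond, C2-N9 drops to a single bond, and N8-N3 rises to a triple bond. The methyl group and the methylamide group stand outside this list.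

Three questions are open. Where on the path does the transition state lie? How high is it? Do C4-N8 and N3-C5 change together or one after the other?

Following the two breaking bonds calls for their lengths and their bond orders, and the bond orders are of Wiberg's kind, in the IAO basis. For the energies along the way, barriers are counted from the minimum at the reactant end of the path; unless something else is named they are given in electronic energy, in the gas phase, at B3LYP-D3(BJ)/def2-SVP.

On the climb, the calculation shows the two bonds that tie the nitrogen pair to the bridgeheads: at 26% of the stretch of the path in which the bonds change the electronic energy at B3LYP-D3(BJ)/def2-SVP in the gas phase is 8.4 kcal/mol above the minimum at the reactant end of the path, with C4-N8 at 1.83 Å (bond order 0.57), N3-C5 at 1.81 Å (0.60). The next thing to locate is the top of the climb: the transition state comes at 28% of the stretch of the path in which the bonds change, and judged by how far the bond changes have come, the transition state is early.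

The height of that top is the barrier of the step. The calculation has the molecule pass an 8.4 kcal/mol barrier in electronic energy above the minimum at the reactant end of the path at B3LYP-D3(BJ)/def2-SVP in the gas phase. Beside it stands a 12.0 kcal/mol barrier in electronic energy above the minimum at the reactant end of the path at ωB97M-V/def2-TZVP//B3LYP-D3(BJ)/def2-SVP in the gas phase. As for the form of the path, the path has a single stage.

Past the saddle point, the same two bonds are again the ones to look at: at 50% of the stretch of the path in which the bonds change the electronic energy at B3LYP-D3(BJ)/def2-SVP in the gas phase is 1.2 kcal/mol above the minimum at the reactant end of the path, with C4-N8 at 2.05 Å (bond order 0.26), N3-C5 at 2.06 Å (0.28).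

The sequence of the two breaks is the remaining matter, and each bond has its own midpoint on the path. Here C4-N8 reaches half of its change at 34% of the stretch of the path in which the bonds change, and N3-C5 reaches half of its change at 34% of that stretch. In the computed path, along the path C4-N8 and N3-C5 change together.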